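In `C[N+:7](=[CH2:9])[N-:2]C(=O)C(F)(F)F`, N7 carries a methyl group and the formal positive charge, and a double bond joins it to the methylene end C9. Its other neighbour, N2, carries the formal negative charge and a trifluoroacetyl group, whose carbonyl carbon sits directly on N2. In `C/[CH:3]=[CH:5]\[N+](=O)[O-]`, a double bond joins C3 to C5. C3 bears a methyl group and one hydrogen; C5 bears the nitro group and one hydrogen. Written out, the step is `C[N+:7](=[CH2:9])[N-:2]C(=O)C(F)(F)F.C/[CH:3]=[CH:5]\[N+](=O)[O-]>>C[N:7]1[CH2:9][C@H:5]([N+](=O)[O-])[C@H:3](C)[N:2]1C(=O)C(F)(F)F`. As drawn, from left to right, this step is a 1,3-dipolar cycloaddition of an azomethine imine to an alkene. The two new bonds are C9-C5 and N2-C3, and each joins an end of the three-atom unit C9, N7, N2 to an end of the alkene. The drawn product holds a five-membered ring. Its members are N7, C9, C5, C3 and N2, and the bond between the two nitrogens stays in it. C9-N7 drops to a single bond, and C5-C3 drops to a single bond. In the ring, C5 with its nitro group stands next to the methylene carbon C9, and C3 with its methyl group stands next to N2, which keeps the trifluoroacetyl group; N7 keeps its methyl group. The path followed here runs through the endo transition state.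

Here the level is B3LYP-D3(BJ)/def2-SVP in the gas phase, energies are told in electronic energy and a barrier is measured from the complex of the two partners, save where something else is named. The bond orders are of Wiberg's kind, in the IAO basis. The distances to read are those across C9-C5 and N2-C3: the point at 3% of the stretch of the path in which the bonds change has an electronic energy at B3LYP-D3(BJ)/def2-SVP in the gas phase of 2.4 kcal/mol above the complex of the two partners, with 2.82 Å for C9-C5 (bond order 0.05), 2.57 Å for N2-C3 (0.08). Where does the transition state lie? The transition state is reached at 47% of the stretch of the path in which the bonds change. How high does the barrier stand? The climb comes out as a barrier that comes to 8.5 kcal/mol in electronic energy above the complex of the two partners at B3LYP-D3(BJ)/def2-SVP in the gas phase. Beside it stands a barrier that comes to 12.6 kcal/mol in electronic energy above the complex of the two partners at ωB97M-V/def2-TZVP//B3LYP-D3(BJ)/def2-SVP in the gas phase. How far have the two forming bonds changed at that saddle point? At the transition state the two forming bonds stand, on average, at 34% of their change in bond order; under 40% counts as early and over 60% as late, so it is early; the per cent of the stretch measures something else, the place on the way. Along the path the bonds change in one stage. Attention returns to C9-C5 and N2-C3: the point at 98% of the stretch of the path in which the bonds change has an electronic energy at B3LYP-D3(BJ)/def2-SVP in the gas phase of 23.4 kcal/mol below the complex of the two partners, with 1.58 Å for C9-C5 (bond order 0.94), 1.61 Å for N2-C3 (0.88). The point at 98% of that stretch is not the path's end: its energy stands 10.3 kcal/mol above the minimum at the product end of the path. The step has a reaction energy of -33.7 kcal/mol in electronic energy between the minima at the two ends of the path at B3LYP-D3(BJ)/def2-SVP in the gas phase.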